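In `C[C@H:5]([C:3]#[CH:4])[O:9][CH:8]=O` the carbon C5 bears a methyl group, the ethynyl unit made of C3 and C4, and the oxygen O9 of a formate ester. C4 is the terminal carbon of the alkyne. On the ester side, O9 is bonded to the carbonyl carbon C8, and C8 carries the hydrogen H8. The products are the allene `C[CH:5]=[C:3]=[CH2:4]` and carbon dioxide, `O=[C:8]=[O:9]`. Comparing the two sides of the equation gives the bond changes. C8-H8 breaks and C4-H8 forms, so the formyl hydrogen ends on the terminal alkyne carbon. C5-O9 breaks, which releases the ester part. O9-C8 rises to a double bond, and C5-C3 rises to a double bond. The triple bond C3-C4 is drawn as a double bond in the allene. The atoms C5, C3, C4, H8, C8 and O9 take part in these changes, and at the saddle point they form a ring of six atoms.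

How high is the saddle point above the ester, and how does that number move when the same stationary points are evaluated by other methods? The saddle point and the minima on both sides of it were optimised by one method, and every other method enters as a single point on those structures. As for the convention, the level is B3LYP-D3(BJ)/def2-SVP in the gas phase and the energies are given in electronic energy, unless something else is named; a barrier is counted from the minimum at the reactant end of the path. For the hydrogen transfer with release of carbon dioxide the calculation gives a barrier of 39.4 kcal/mol in electronic energy above the minimum at the reactant end of the path at B3LYP-D3(BJ)/def2-SVP in the gas phase. The energy change across the step comes out as a reaction energy of -31.8 kcal/mol in electronic energy between the minima at the two ends of the path at B3LYP-D3(BJ)/def2-SVP in the gas phase.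

The next method keeps the functional and the basis set and leaves out the dispersion term. The calculation then gives a barrier of 40.5 kcal/mol in electronic energy above the minimum at the reactant end of the path at B3LYP/def2-SVP//B3LYP-D3(BJ)/def2-SVP in the gas phase, and going from B3LYP-D3(BJ)/def2-SVP to B3LYP/def2-SVP//B3LYP-D3(BJ)/def2-SVP, in electronic energy in the gas phase, raises the barrier, counted from the minimum at the reactant end of the path, by 1.1 kcal/mol. Between the two end minima it gives a reaction energy of -32.1 kcal/mol in electronic energy between the minima at the two ends of the path at B3LYP/def2-SVP//B3LYP-D3(BJ)/def2-SVP in the gas phase.

The remaining method changes both the functional and the basis set. Here the calculation gives a barrier of 47.5 kcal/mol in electronic energy above the minimum at the reactant end of the path at ωB97M-V/def2-TZVP//B3LYP-D3(BJ)/def2-SVP in the gas phase, along with a reaction energy of -29.1 kcal/mol in electronic energy between the minima at the two ends of the path at ωB97M-V/def2-TZVP//B3LYP-D3(BJ)/def2-SVP in the gas phase. Against the method of the geometries, going from B3LYP-D3(BJ)/def2-SVP to ωB97M-V/def2-TZVP//B3LYP-D3(BJ)/def2-SVP, in electronic energy in the gas phase, raises the barrier, counted from the minimum at the reactant end of the path, by 8.2 kcal/mol.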